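`N#C[C:8]#[N+:2][O-:5].CC(C)N(C)[C:1]#[N:3]`

Notes to self. The ring to keep in view has five atoms at the saddle point: C8, N2 and O5 from one molecule, C1 and N3 from the other. The reaction as drawn is `N#C[C:8]#[N+:2][O-:5].CC(C)N(C)[C:1]#[N:3]>>CC(C)N(C)[c:1]1[o:5][n:2][c:8](C#N)[n:3]1`.

Read the partners one at a time. In `N#C[C:8]#[N+:2][O-:5]`, C8 carries a cyano group and is triple-bonded to N2; N2 has the formal plus charge and O5 the formal minus charge. In `CC(C)N(C)[C:1]#[N:3]`, C1 is triple-bonded to N3 and also bonded to a nitrogen bearing a methyl and an isopropyl group. In the product, `CC(C)N(C)[c:1]1[o:5][n:2][c:8](C#N)[n:3]1`, the ring runs C1, O5, N2, C8, N3 and back to C1, with the cyano group on C8 and the substituted nitrogen on C1. So two bonds form: C8-N3 and O5-C1.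

The step drawn here, read from left to right, is a 1,3-dipolar cycloaddition of a nitrile oxide to a cyano group.

The drawings leave the energies open. How high does the saddle point stand above the separated molecules? How far does that number differ from level to level, and what does each level give for the reaction energy?

The saddle point and the minima on both sides were optimised at B3LYP-D3(BJ)/def2-SVP, in the gas phase; each other level here is a single point on those geometries.

The setting, unless another is named: electronic energy, B3LYP-D3(BJ)/def2-SVP, the gas phase, with a barrier measured from the separated molecules.

Start with the optimising level: the saddle point carries a barrier that comes to 8.8 kcal/mol in electronic energy above the separated molecules at B3LYP-D3(BJ)/def2-SVP in the gas phase. For the whole step, the calculation has a reaction energy of -60.5 kcal/mol in electronic energy between the separate, relaxed molecules of the two sides at B3LYP-D3(BJ)/def2-SVP in the gas phase.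

Now the first single point: the saddle point carries a barrier that comes to 11.4 kcal/mol in electronic energy above the separated molecules at M06-2X/6-31G(d)//B3LYP-D3(BJ)/def2-SVP in the gas phase. Set against B3LYP-D3(BJ)/def2-SVP, M06-2X/6-31G(d)//B3LYP-D3(BJ)/def2-SVP raises the barrier, counted from the separated molecules, by 2.6 kcal/mol; both barriers are in electronic energy in the gas phase. The step as a whole comes to a reaction energy of -70.4 kcal/mol in electronic energy between the separate, relaxed molecules of the two sides at M06-2X/6-31G(d)//B3LYP-D3(BJ)/def2-SVP in the gas phase.

On to the second single point: the saddle point carries a barrier that comes to 12.6 kcal/mol in electronic energy above the separated molecules at ωB97X-D/6-311+G(d,p)//B3LYP-D3(BJ)/def2-SVP in the gas phase. Set against B3LYP-D3(BJ)/def2-SVP, ωB97X-D/6-311+G(d,p)//B3LYP-D3(BJ)/def2-SVP raises the barrier, counted from the separated molecules, by 3.8 kcal/mol; both barriers are in electronic energy in the gas phase. For the whole step, the entry is a reaction energy of -64.2 kcal/mol in electronic energy between the separate, relaxed molecules of the two sides at ωB97X-D/6-311+G(d,p)//B3LYP-D3(BJ)/def2-SVP in the gas phase.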